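`C[C:6]#[N+:9][CH2-:2].C/[CH:3]=[CH:8]/CC#N>>C[C:6]1=[N:9][CH2:2][C@@H:3](C)[C@@H:8]1CC#N`

`C[C:6]#[N+:9][CH2-:2].CCC/[CH:8]=[CH:3]/C>>CCC[C@@H:8]1[C:6](C)=[N:9][CH2:2][C@H:3]1C`

As drawn, from left to right, either reaction is a 1,3-dipolar cycloaddition of a nitrile ylide to an alkene.

The same nitrile ylide comes in both reactions, and the same kind of ring gets built. The ylide has a methyl group on C6, C6 triply bonded to the positively charged N9, and N9 attached to C2, a methylene end carrying the negative charge. Each alkene is drawn trans, with C3 holding a methyl group and a hydrogen, and C8 holding a hydrogen and the one group that differs. In both the cyanomethyl member and the propyl member, two bonds form: C6-C8 and C2-C3. C8-C3 drops to a single bond. Nothing breaks outright. The three ylide atoms C6, N9 and C2 and the two alkene atoms C3 and C8 end up in a five-membered ring. The one change sits on C8, an atom that gains a bond. There the cyanomethyl member carries a methylene with a cyano group on it, and the propyl member carries a straight chain of three carbons. Each product is a cyclic imine: the ring holds a carbon-nitrogen double bond, with a methyl group on C6, a methyl group on C3, and the cyanomethyl or propyl group on C8. C2 stays a methylene, now in the ring between N9 and C3.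

Each structure is the one optimised at B3LYP-D3(BJ)/def2-SVP, whatever the level of its energy; the numbers compared are electronic energies in the gas phase; a gap is called only where it is larger than 1.0 kcal/mol; a barrier means, for both members, the height above the separated molecules. At B3LYP-D3(BJ)/def2-SVP the barrier is 3.0 kcal/mol for the cyanomethyl member and 6.1 kcal/mol for the propyl member; the gap is 3.1 kcal/mol, and the lower barrier is the cyanomethyl member's. The cyanomethyl member comes to a barrier of 4.9 kcal/mol at B3LYP-D3(BJ)/def2-TZVP, the propyl member to one of 7.8 kcal/mol: the cyanomethyl member has the lower barrier, by 2.9 kcal/mol. The cyanomethyl member's barrier moves by +1.9 kcal/mol from B3LYP-D3(BJ)/def2-SVP to B3LYP-D3(BJ)/def2-TZVP, the propyl member's by +1.7 kcal/mol; the gap between the two, counted as the propyl member's barrier less the cyanomethyl member's, changes from +3.1 kcal/mol to +2.9 kcal/mol, by 0.2 kcal/mol. For the 128 pairs counted in this class, which 130 reactions make up, a gap moves by 0.2 kcal/mol in the median where a barrier moves by 2.0 kcal/mol (sizes alone), and by 0.5 kcal/mol or less in eight pairs of ten; of the 94 pairs with a called gap at B3LYP-D3(BJ)/def2-SVP the order is the same at B3LYP-D3(BJ)/def2-TZVP for 92, the other way round for none and too close to call for 2; the class's count takes in this pair too. If a further pair of this class is in question, what the gap is at B3LYP-D3(BJ)/def2-SVP serves as the estimate at B3LYP-D3(BJ)/def2-TZVP, and eight of ten stay within 0.5 kcal/mol of that; a barrier by itself moves by 2.0 kcal/mol in the median, at least twice as far as a gap (0.2 kcal/mol); how true either level is lies outside these numbers. This pair's own move of the gap, 0.2 kcal/mol, lies within the 0.5 kcal/mol that covers eight cases of ten; the order of the two holds, with the cyanomethyl member the lower at B3LYP-D3(BJ)/def2-SVP as at B3LYP-D3(BJ)/def2-TZVP.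

How often such an estimate holds was counted on some computed cases of the class; for further cases it may hold less often.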